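The question is which bonds change between the two structures of `C[N+:7](C)([O-:1])[CH2:8]/[CH:9]=[CH:2]/c1ccc(F)cc1>>C[N:7](C)[O:1][C@H:2](c1ccc(F)cc1)[CH:9]=[CH2:8]`, and at which atoms. C2-O1 has to form and C8-N7 has to break. As drawn, from left to right, this step is a [2,3]-Meisenheimer rearrangement of an allylic amine oxide.

The reactant has formal charges on two neighbouring atoms. N7 is formally positive and bears four groups: two methyl groups, the methylene carbon C8 and O1. O1 is formally negative and is bonded to N7 alone. C8 is bonded to C9, and C9 and C2 each bear one hydrogen and share the double bond, which is drawn trans, with C8 on C9 and a fluorophenyl ring on C2. That ring has six carbon atoms, and its fluorine stands para to the ring carbon bonded to C2. As drawn, the reacting atoms make an open chain of five, O1, N7, C8, C9 and C2, with O1 and C2 at its two ends. Reactant and product contain the same atoms, so this step is an isomerisation of one molecule.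

Four bonds change. C2-O1 forms and joins the two ends of the chain. C8-N7 breaks and separates the nitrogen from the methylene carbon. C2-C9 drops to a single bond, and C9-C8 rises to a double bond. The two methyl groups and the fluorophenyl ring stay as drawn, and so does the bond between nitrogen and oxygen.

The product carries no formal charge. Its new features are a carbon-oxygen bond and a terminal double bond: O1 now links the neutral N7 to C2, and C2 is a stereocentre bearing hydrogen, the fluorophenyl ring, O1 and a vinyl group.

In this class one molecule passes through the saddle point; level, geometries and harmonic frequencies: B3LYP-D3(BJ)/def2-SVP; an ideal gas, 298.15 K, 1 atm; barriers count from the reactant at its lowest located minimum. A Gibbs free energy of activation adds to the electronic barrier the changes in zero-point energy, thermal enthalpy and, times minus the temperature, entropy. A correction of -1.4 kcal/mol leads from 9.4 kcal/mol in electronic energy to 8.0 kcal/mol in free energy. 33 reactions counted for the class: a median correction of -0.9 kcal/mol, four in five between -1.8 kcal/mol and -0.3 kcal/mol; here it lies inside that range. A margin of 0.9 kcal/mol around the electronic barrier less 0.9 kcal/mol took in at least four in five of these reactions: keep it for a further reaction. For this reaction the median correction gives 8.5 kcal/mol, the computed barrier 8.0 kcal/mol: a gap of 0.5 kcal/mol, inside the margin. With the geometries unchanged, a better level, ωB97M-V/def2-TZVP, gives this step an electronic barrier of 20.5 kcal/mol.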